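In `C=[C:8]=[CH2:6].C=N[CH2:4][NH2:5]>>[H]/[N:5]=[CH:4]/N=C.C=[CH:8][CH3:6]`, the bonds to be made are C8-H4 and C6-H5, and the bonds to be broken are H4-C4 and H5-N5. The bonds that change in this step: two carbon-hydrogen bonds form, a carbon-hydrogen bond breaks, a hydrogen-nitrogen bond breaks, a carbon-nitrogen single bond becomes a double bond and a carbon-carbon double bond becomes a single bond; the members of its class, steps that start from two molecules, drawn from a public data set and recomputed here, share this pattern. The class takes in which changing bonds share an atom and leaves out all else in a structure; in size the members go up to 10 non-hydrogen atoms. The first molecule, `C=[C:8]=[CH2:6]`, is allene, a chain of three carbon atoms joined by two cumulated double bonds. Its central atom C8 bears no hydrogen; its double bond to C6 is the one that takes part in the step, and C6 is a terminal methylene carbon with two hydrogens. The second molecule, `C=N[CH2:4][NH2:5]`, is a chain of four heavy atoms: a methylene carbon doubly bonded to a nitrogen atom, that nitrogen singly bonded to C4, and C4 singly bonded to N5. C4 is a saturated carbon with two hydrogens, H4 being one of them, and it stands between the two nitrogen atoms. N5 is a terminal amino nitrogen with two hydrogens, H5 being one of them. H4 and H5 stand on neighbouring atoms of the second molecule, and C8 and C6 are neighbouring atoms of the first. At the saddle point the reacting atoms C8, H4, C4, N5, H5 and C6 form a ring of six atoms. C4-N5 rises to a double bond and C6-C8 drops to a single bond. In the product `C=[CH:8][CH3:6]`, propene, C8 bears the former H4 and C6 is a methyl carbon bearing the former H5; in `[H]/[N:5]=[CH:4]/N=C`, C4 and N5 each bear one hydrogen. Measured from the separated molecules, the two barriers share one level, B3LYP-D3(BJ)/def2-SVP, which also gave geometries and harmonic frequencies; each gas counts as ideal, 1 atm, 298.15 K; in this class two molecules meet at the saddle point. A Gibbs free energy of activation adds to the electronic barrier the changes in zero-point energy, thermal enthalpy and, times minus the temperature, entropy. This step's barrier goes from 29.9 kcal/mol in electronic energy to 38.2 kcal/mol in free energy: by +8.3 kcal/mol. Two molecules become one unit at the saddle point, so free motion turns into vibration: the entropy term alone comes to +11.5 kcal/mol. 51 of this class's steps give a median correction of +8.4 kcal/mol; their middle four fifths span +7.5 kcal/mol to +9.2 kcal/mol; the step told here lies inside that range. The rule to carry over: electronic barrier plus 8.4 kcal/mol gives the barrier in free energy, within 0.9 kcal/mol for at least four in five counted steps. The rule's answer for this step is 38.3 kcal/mol, the calculated barrier 38.2 kcal/mol; they part by 0.1 kcal/mol: inside the margin. B3LYP-D3(BJ)/def2-SVP puts this step's electronic barrier too low: on the same geometries ωB97M-V/def2-TZVP gives 42.2 kcal/mol.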